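You asked: which bonds change in this chain of two computed steps, and how high does each saddle point stand?

Let us begin with the first structure as it is drawn, `NC(N)(N=C=O)C(=O)O`, or with its labels `N[C:7]([N:1]=[C:5]=O)([C:9](O)=[O:8])[NH2:6]`. At its centre is C7, a carbon with four single bonds. Two of them hold amino groups, and the nitrogen of one of these is N6. The third holds N1, the nitrogen of an isocyanate group. In that group N1 is doubly bonded to C5, and C5 is doubly bonded to an oxygen. The fourth holds C9, the carbon of a carboxylic acid group, which carries a hydroxyl group and a double bond to O8. There is no ring in this drawing.

Our convention, and no finding, settles which of several like atoms carries a label into the next step; apart from that an atom keeps its label through the whole chain. From the first structure to the last, by the labels: C9-C5, C9-N6 and C7-O8 are there at the end and were not at the start; C9-C7 and C7-N6 were there at the start and are not at the end.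

Which of these changes belongs to which step? What does each saddle point look like, and how high does it stand? We take the steps one by one.

In step 1 C9-C5 forms and C9-C7 breaks. The molecule this gives is `NC(N)=NC(=O)C(=O)O`, with labels `N[C:7](=[N:1][C:5](=O)[C:9](O)=[O:8])[NH2:6]`. Set it beside the reactant. In the reactant the carboxylic acid carbon C9 is bonded to C7; in the product it is bonded to C5. C5 was the middle atom of the isocyanate group, and in the product it is a carbonyl carbon placed between N1 and C9. C5-N1 drops to a single bond, and C7-N1 rises to a double bond. In the product C7 has three neighbours, all of them nitrogen: N1 by the double bond and the two amino groups by single bonds. This drawing has no ring either.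

What does the saddle point between these two pictures look like? The reacting atoms C9, C7, N1 and C5 form a ring of four atoms there. The optimised structure has C9-C7 at 2.37 Å and C9-C5 at 2.62 Å at the saddle point of step 1. A word on the measures used next: charges are IAO charges and bond orders are Wiberg bond orders in the IAO basis, at B3LYP-D3(BJ)/def2-SVP on the data set's geometries. The breaking bond appears as C9-C7 with a bond order of 0.24 at the saddle point of step 1, the forming one as C9-C5 with a bond order of 0.12. The two bonds at N1 come out as C5-N1 with a bond order of 1.71 and C7-N1 with a bond order of 1.01.

How high is this saddle point? Before any energy, the conventions.

A barrier counts from the molecule before its step, optimised on its own, and stands, like every energy here, at B3LYP-D3/TZVP in the gas phase; all are electronic energies, without zero-point or thermal corrections. Energies: the RGD1 data set's own, at B3LYP-D3/TZVP; bond orders and charges: ours, at B3LYP-D3(BJ)/def2-SVP on its geometries; the set tied each saddle point to its reaction by a trained classifier and reports no path followed from any of them at a DFT level. The data set lists step 1 in the opposite direction: there the side told here as the reactant is listed as the product, and the barrier told here is counted from the data set's own energies of the saddle point and of that side.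

For this step the calculation finds a barrier of 48.5 kcal/mol for step 1. Beside it stands a reaction energy of -13.5 kcal/mol for step 1.

Now the second step, whose reactant is the molecule just described. Look at where the labelled atoms sit in it. N6 is the nitrogen of one of the two amino groups on C7. O8 is the doubly bonded oxygen of the acid group at C9. Between C7 and C9 lie N1 and C5, in an open chain of atoms.

In step 2 C9-N6 and C7-O8 form and C7-N6 breaks. That gives `NC1=NC(=O)C(N)(O)O1`, with labels `N[C:7]1=[N:1][C:5](=O)[C:9](O)([NH2:6])[O:8]1`. The product holds a ring of five atoms. Its members are C7, N1, C5, C9 and O8, and the ring is closed where O8 is bonded to C7. C9-O8 drops to a single bond. In the product C9 has four single bonds: to C5, to its hydroxyl group, to O8 and to the amino nitrogen N6. C7 is doubly bonded to N1 as in the reactant and carries one amino group.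

And the saddle point of this step? The reacting atoms C9, N6, C7 and O8 form a ring of four atoms. The computed distances are C9-N6 at 1.70 Å and C7-O8 at 1.58 Å and C7-N6 at 1.62 Å at the saddle point of step 2. How far has each bond come? The two forming bonds appear as C9-N6 with a bond order of 0.66 and C7-O8 with a bond order of 0.70. The breaking bond shows up as C7-N6 with a bond order of 0.73, and the former carbonyl bond as C9-O8 with a bond order of 1.03.

The energy of this step comes out as a barrier of 78.6 kcal/mol for step 2. With it comes a reaction energy of 17.7 kcal/mol for step 2. In the other direction there is a reverse barrier of 60.9 kcal/mol for step 2.

With the ring product reached, we can look at the chain's energies as a whole.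

The data set computed each step by itself, as a separate entry. Laying them end to end is our doing: one entry's product is the next entry's reactant, and its energies in the two entries agree within 0.05 kcal/mol. Nothing in the numbers says that a molecule would take this road.

Laid end to end, the numbers show the product of step 1 lying 13.5 kcal/mol below the starting molecule. From that molecule there are two directions: the way on from the product of step 1, 78.6 kcal/mol to get over step 2's saddle point, is higher than the way back, 62.0 kcal/mol to get over step 1's. On the ring product: the end of this chain lies 4.2 kcal/mol above the starting molecule. On the barriers: the largest barrier, 78.6 kcal/mol, is step 2's, and no rise to a later saddle point is larger: judged by electronic energy, step 2 is the slowest step of this chain. For its saddle point: the saddle point of step 2 lies 65.1 kcal/mol above the starting molecule: the product of step 1 lies 13.5 kcal/mol below the starting molecule, and step 2's barrier of 78.6 kcal/mol comes on top of that. Finally, the saddle point of step 2, 65.1 kcal/mol above the starting molecule, is the highest point of this chain.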